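What changes, bond by bond, between the two sides of this step?

Good question, and the answer begins with the groups at the reacting atoms, as drawn: `Brc1ccc(-c2cn[c:9]([N:5]=[N+:3]=[N-:7])[n:8]c2)cc1>>Brc1ccc(-c2cn[c:9]3[n:5][n:3][n:7][n:8]3c2)cc1`. As drawn, from left to right, this step is an azide-tetrazole ring closure.

On the left stands one neutral molecule, a pyrimidine ring with two substituents. C9 is the ring carbon between two ring nitrogens, N8 and an unlabelled one, and it carries the azide group through N5. That group is a chain of three nitrogens: N5 is bonded to C9, N3 is the central atom with a formal positive charge, and N7 is the terminal atom with a formal negative charge. N8, the reacting ring nitrogen, carries neither a substituent nor a hydrogen on this side. The ring carbon opposite C9 carries a bromophenyl group, with the bromine para to the link between the two rings.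

On the right stands one molecule again, an isomer of the first. Two of its rings are fused: a five-membered ring shares an edge with the six-membered pyrimidine ring. The new ring consists of C9, N5, N3, N7 and N8, one carbon and four nitrogens. The new bond is N8-N7, and it closes that ring. The drawing adds this one bond and takes none away. N8 now has three neighbours in the fused system, and C9-N5 gains double-bond character. The formal charges on N3 and N7 are gone from the drawing.

Reaction energies are differences between the reactant and the product, each at its lowest located minimum; one set of geometries, optimised at B3LYP-D3(BJ)/def2-SVP, serves both levels; electronic energies in the gas phase are used throughout. At B3LYP/def2-SVP this step's reaction energy is 7.3 kcal/mol; at B3LYP-D3(BJ)/def2-SVP it is 6.5 kcal/mol: a shift of -0.8 kcal/mol. In this class, with 401 steps counted, the same change of level shifts the reaction energy by -0.8 kcal/mol in the median, by -1.2 kcal/mol to -0.3 kcal/mol in eight of ten; this step is among those counted and lies inside that span. For a further step of this class, take 0.8 kcal/mol off its reaction energy at B3LYP/def2-SVP to estimate the one at B3LYP-D3(BJ)/def2-SVP, allowing 0.5 kcal/mol, as far as that span reaches from the median; the margin tells how well the one level can stand in for the other in this class, not how accurate either is. On this step 7.3 kcal/mol less 0.8 kcal/mol gives 6.5 kcal/mol, which is the value computed at B3LYP-D3(BJ)/def2-SVP to the tenth.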